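I begin with what the drawing gives me. I write the step down: `COC(=O)C[C:9]1([Se@@:7](C)=[O:6])CC[CH2:1]1>>COC(=O)C[C:9]1=[CH:1]CC1.C[Se:7][OH:6]`. The ring in the reactant has four carbons. C9 carries two groups besides its ring bonds. One is a methylene arm that ends in the methyl ester. The other is Se7, which also carries a methyl group and O6. O6 is drawn doubly bonded to Se7. C1 is the ring carbon next to C9, and H1 sits on C1. So Se7 stands on one ring carbon and H1 stands on its neighbour. The ester group is one methylene away from C9, and the drawing leaves it untouched on the right side.

On that right side I find two species. `COC(=O)C[C:9]1=[CH:1]CC1` keeps the ring and the ester arm. `C[Se:7][OH:6]` holds Se7, O6 and H1 in one chain. Now I count the changes. H1-O6 forms. H1-C1 breaks. C9-Se7 breaks. C1-C9 rises to a double bond, and Se7-O6 drops to a single bond. O6 is the atom that takes H1. C1 is the atom that gives up H1. C9 is the atom that gives up Se7.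

As drawn, from left to right, this step is a selenoxide syn elimination.

I have the start and the finish written down. What I lack is the path between them. I settle the terms now. What follows is electronic energy at B3LYP-D3(BJ)/def2-SVP in the gas phase, with each barrier counted from the minimum at the reactant end of the path, wherever nothing else is named. For the bonds, the charges are IAO charges and the bond orders are of Wiberg's kind, in the IAO basis. Along the path the bonds change in one stage.

I walk from the reactant end. I look at the two bonds to H1, and at C9-Se7. 50% into the stretch of the path in which the bonds change, the electronic energy at B3LYP-D3(BJ)/def2-SVP in the gas phase stands at 18.6 kcal/mol above the minimum at the reactant end of the path; H1-O6 is 1.32 Å long (bond order 0.36), H1-C1 is 1.28 Å long (0.53), C9-Se7 is 2.51 Å long (0.44).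

Where does the transition state lie on the way from H1-C1 to H1-O6? The transition state is reached at 51% of the stretch of the path in which the bonds change.

How high is the barrier on the way to losing H1-C1 and C9-Se7? The calculation arrives at an 18.7 kcal/mol barrier above the minimum at the reactant end of the path, in electronic energy at B3LYP-D3(BJ)/def2-SVP in the gas phase. Beside it I set a 26.6 kcal/mol barrier above the minimum at the reactant end of the path, in electronic energy at ωB97M-V/def2-TZVP//B3LYP-D3(BJ)/def2-SVP in the gas phase.

How far have H1-O6, H1-C1 and C9-Se7 moved in bond order at the transition state? The three forming and breaking bonds have made 49% of their change in bond order at the transition state, on average: by that measure (under 40% early, over 60% late) it is central; where it lies on the way, in per cent of the stretch, is another measure.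

I walk on toward the product side and check H1-O6, H1-C1 and C9-Se7 again. 96% into the stretch of the path in which the bonds change, the electronic energy at B3LYP-D3(BJ)/def2-SVP in the gas phase stands at 4.0 kcal/mol above the minimum at the reactant end of the path; H1-O6 is 0.98 Å long (bond order 0.80), H1-C1 is 1.91 Å long (0.07), C9-Se7 is 2.85 Å long (0.08).

The point at 96% of that stretch is not the path's end: its energy stands 9.7 kcal/mol above the minimum at the product end of the path. The calculation gives a reaction energy that comes to -5.7 kcal/mol between the minima at the two ends of the path, in electronic energy at B3LYP-D3(BJ)/def2-SVP in the gas phase.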